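`Brc1ccc(/[CH:9]=[S+:5]/[O-:4])cc1.FC(F)(F)[C:7]#[CH:6]>>FC(F)(F)[C:7]1=[CH:6][O:4][S:5][C@@H:9]1c1ccc(Br)cc1`

`CC(C)/[CH:9]=[S+:5]/[O-:4].FC(F)(F)[C:7]#[CH:6]>>CC(C)[C@H:9]1[S:5][O:4][CH:6]=[C:7]1C(F)(F)F`

Read from left to right, both reactions drawn here are of one class: each is a 1,3-dipolar cycloaddition of a sulfine (a thiocarbonyl oxide) to an alkyne.

In the 4-bromophenyl member and the isopropyl member alike, the alkyne is the same molecule: a terminal alkyne whose C6 carries a hydrogen and whose C7 carries a trifluoromethyl group. The sulfine unit is also common to both. C9 is double-bonded to S5, and S5 is bonded to O4, with a formal positive charge on S5 and a formal negative charge on O4. Two bonds form in each reaction: C9-C7 joins the sulfine carbon to the alkyne carbon that bears the trifluoromethyl group, and O4-C6 joins the sulfine oxygen to the alkyne carbon that bears the hydrogen. C9-S5 drops to a single bond, and C7-C6 drops to a double bond. As drawn, no atom loses a bonded neighbour. The one group that is changed stands on C9, an atom that gains a bond. In the 4-bromophenyl member it is a benzene ring bonded directly to C9, with bromine on the ring carbon para to that link. In the isopropyl member it is an isopropyl group, bonded to C9 through its central carbon. Each product has a five-membered ring of O4, S5, C9, C7 and C6 and carries no formal charges. Its ring double bond lies between C6 and C7, with the trifluoromethyl group still on C7. C9 is now a ring carbon bearing S5, C7, a hydrogen and the changed group.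

Every barrier below is an electronic energy in the gas phase; two barriers that lie 1.0 kcal/mol or less apart count as too close to call; each structure is the one optimised at B3LYP-D3(BJ)/def2-SVP, whatever the level of its energy; either member's barrier starts from the separated molecules.

At B3LYP-D3(BJ)/def2-SVP the barrier is 4.4 kcal/mol for the 4-bromophenyl member and 5.0 kcal/mol for the isopropyl member, a gap of 0.6 kcal/mol: too close to call.

At ωB97M-V/def2-TZVP one finds a barrier of 14.5 kcal/mol for the 4-bromophenyl member and of 16.2 kcal/mol for the isopropyl member; the gap is 1.7 kcal/mol, and the lower barrier is the 4-bromophenyl member's.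

With the change of level the 4-bromophenyl member's barrier moves by +10.1 kcal/mol and the isopropyl member's by +11.2 kcal/mol; the gap between the two, counted as the isopropyl member's barrier less the 4-bromophenyl member's, changes from +0.6 kcal/mol to +1.7 kcal/mol, by 1.1 kcal/mol.

With 562 pairs of 457 reactions of this class counted, 10.3 kcal/mol is the median size of a barrier's move and 0.5 kcal/mol that of a gap's; eight of ten gaps move by 1.1 kcal/mol or less; 276 of the pairs have a gap that is called at B3LYP-D3(BJ)/def2-SVP: at ωB97M-V/def2-TZVP the order is kept in 214 of these, turned round in none and too close to call in 62; the count takes in this pair too.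

With a further pair of the class in view, the gap at ωB97M-V/def2-TZVP is estimated as the gap at B3LYP-D3(BJ)/def2-SVP, plus or minus 1.1 kcal/mol in eight cases of ten; against a gap's 0.5 kcal/mol, a barrier's own median move is 10.3 kcal/mol: twice as much or more; the 1.1 kcal/mol comes from the spread of the gaps' moves and says nothing of the error of either level.

Worked on this pair: a move of 1.1 kcal/mol, within the allowance of 1.1 kcal/mol; and an order that cannot be called at B3LYP-D3(BJ)/def2-SVP is called at ωB97M-V/def2-TZVP: the lower barrier is the 4-bromophenyl member's.

How often such an estimate holds was counted on some computed cases of the class; for further cases it may hold less often.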